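Student: How does the aryl ring get from oxygen to sulfur in this molecule, and what does the trip cost?

Tutor: That is a good one to take slowly, atom by atom. Start at the reactant end of the path, before any bond has started to change. The molecule there is `CS[C:7](=[S:3])[O:2][c:1]1ccc(Cl)cc1`. Read it from the middle outward. C7 is the central carbon: it carries a sulfur atom bearing a methyl group, a double bond to S3 and a single bond to O2. O2 is bonded in turn to C1, a carbon of a benzene ring, and the ring has a chlorine atom opposite C1.

Now look at the other end of the path, `CS[C:7]([S:3][c:1]1ccc(Cl)cc1)=[O:2]`. Here C1 is bonded to S3, and O2 is joined to C7 by a double bond. Compare the two drawings and you can name the changes at C1: C1-S3 forms and C1-O2 breaks. Around C7 the drawings show two more: O2-C7 rises to a double bond and C7-S3 drops to a single bond. The three atoms O2, C7 and S3 form a chain, with C1 at the O2 end in the reactant and at the S3 end in the product. The sulfur bearing the methyl group and the chlorine atom take no part in the bond changes drawn.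

The step drawn here, read from left to right, is a 1,3 shift of an aryl group from oxygen to sulfur in O-aryl thiono compounds.

We need two conventions to follow it. Unless something else is named, barriers are counted from the minimum at the reactant end of the path and given in electronic energy, in the gas phase, at B3LYP-D3(BJ)/def2-SVP. The bond orders are of Wiberg's kind, in the IAO basis. The path runs in one stage.

Keep your eye on C1 and its two bonds, C1-S3 and C1-O2. 27% of the way along the stretch of the path in which the bonds change, the electronic energy at B3LYP-D3(BJ)/def2-SVP in the gas phase lies 33.1 kcal/mol above the minimum at the reactant end of the path; C1-S3 measures 2.43 Å (bond order 0.24), C1-O2 measures 1.66 Å (0.71).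

Where does the transition state lie? 48% of the stretch of the path in which the bonds change lies before the transition state. Judged by how far the bond changes have come at the transition state, 53% on average (under 40% early, over 60% late), the transition state is central; the per cent of the stretch says where it lies on the way, which is another measure.

And how high does it stand? The calculation finds a barrier of 40.5 kcal/mol in electronic energy above the minimum at the reactant end of the path at B3LYP-D3(BJ)/def2-SVP in the gas phase. Beside it stands a barrier of 41.8 kcal/mol in electronic energy above the minimum at the reactant end of the path at ωB97M-V/def2-TZVP//B3LYP-D3(BJ)/def2-SVP in the gas phase.

Go back to C1 now, with S3 on one side and O2 on the other. 49% of the way along the stretch of the path in which the bonds change, the electronic energy at B3LYP-D3(BJ)/def2-SVP in the gas phase lies 40.4 kcal/mol above the minimum at the reactant end of the path; C1-S3 measures 2.30 Å (bond order 0.55), C1-O2 measures 1.88 Å (0.40). At 49% of that stretch the path is not yet at its end: the energy there lies 54.1 kcal/mol above the minimum at the product end of the path. The step as a whole comes out at a reaction energy of -13.7 kcal/mol in electronic energy between the minima at the two ends of the path at B3LYP-D3(BJ)/def2-SVP in the gas phase.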